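`COC(=O)[C:3]1=[CH:2][C@@H:4]2C[C@@H](C(=O)C(F)(F)F)[C@H:5]1[O:7][C:8]2=O`

The bonds at issue are C4-C8 and C5-O7, both of which break in the reaction `COC(=O)[C:3]1=[CH:2][C@@H:4]2C[C@@H](C(=O)C(F)(F)F)[C@H:5]1[O:7][C:8]2=O>>COC(=O)[C:3]1=[CH:5][C@H](C(=O)C(F)(F)F)C[CH:4]=[CH:2]1.O=[C:8]=[O:7]`. As drawn, from left to right, this step is a retro-Diels-Alder loss of carbon dioxide from the bicyclic adduct of a 2-pyrone and an alkene. No two atoms that stand apart in the reactant become bonded in the products. Changes also lie between atoms already joined: C4-C2 rises to a double bond, C3-C5 rises to a double bond, and C2-C3 drops to a single bond. O7-C8 rises to a double bond, and C8 leaves with both of its oxygen atoms as carbon dioxide.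

The reactant holds a six-membered carbocycle spanned by a two-atom lactone bridge. C4 and C5 are the bridgeheads: C8, the carbonyl carbon of the lactone, stands on C4, and O7, its ring oxygen, stands on C5. The ester group stands on C3, which carries the double bond to C2 in the reactant. The ring carbon next to C5 bears the trifluoromethyl ketone, and a methylene group links that carbon to C4. With the bridge gone, the carbocycle remains in the product as a diene, its double bonds C4-C2 and C3-C5 joined through C2-C3.

The drawing settles which bonds change; where the energy goes along the way, and in what sequence, it leaves open. For the path the calculation takes over. Energies are given in electronic energy at B3LYP-D3(BJ)/def2-SVP in the gas phase, unless something else is named, and a barrier is counted from the minimum at the reactant end of the path. Bond orders are Wiberg bond orders in the IAO basis.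

The atoms to look at are C4, C8, C5 and O7. At 1% of the stretch of the path in which the bonds change the electronic energy at B3LYP-D3(BJ)/def2-SVP in the gas phase is 8.2 kcal/mol above the minimum at the reactant end of the path, with C4-C8 at 1.54 Å (bond order 0.91), C5-O7 at 1.58 Å (0.83). Where on the path does the transition state lie? The transition state comes at 51% of the stretch of the path in which the bonds change. What lengths and bond orders do C4-C8 and C5-O7 have there? At 51% of the stretch of the path in which the bonds change the electronic energy at B3LYP-D3(BJ)/def2-SVP in the gas phase is 32.2 kcal/mol above the minimum at the reactant end of the path, with C4-C8 at 1.82 Å (bond order 0.56), C5-O7 at 2.13 Å (0.29). How far have the two breaking bonds come at that point? The two breaking bonds have made 54% of their change in bond order at the transition state, on average: by that measure (under 40% early, over 60% late) it is central; where it lies on the way, in per cent of the stretch, is another measure. How high does that point stand? The climb comes out as a 32.2 kcal/mol barrier in electronic energy above the minimum at the reactant end of the path at B3LYP-D3(BJ)/def2-SVP in the gas phase. Beside it stands a 38.9 kcal/mol barrier in electronic energy above the minimum at the reactant end of the path at ωB97M-V/def2-TZVP//B3LYP-D3(BJ)/def2-SVP in the gas phase.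

Do C4-C8 and C5-O7 change together or one after the other? Along the path C4-C8 lags behind C5-O7. In the calculation, C5-O7 reaches half of its change at 40% of the stretch of the path in which the bonds change, while C4-C8 reaches half of its change at 57% of that stretch.

Then C4-C8 and C5-O7 are the bonds to read once more. At 77% of the stretch of the path in which the bonds change the electronic energy at B3LYP-D3(BJ)/def2-SVP in the gas phase is 22.7 kcal/mol above the minimum at the reactant end of the path, with C4-C8 at 2.13 Å (bond order 0.21), C5-O7 at 2.30 Å (0.08). The point at 77% of that stretch is not the path's end: its energy stands 32.4 kcal/mol above the minimum at the product end of the path. The step has a reaction energy in electronic energy between the minima at the two ends of the path at B3LYP-D3(BJ)/def2-SVP in the gas phase that comes to -9.7 kcal/mol.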